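Which groups sit on the reacting atoms in `O=[C:7]=[CH2:3].CS[C:2]#[C:8]C>>CS[C:2]1=[C:8](C)[CH2:3][C:7]1=O`? The step drawn here, read from left to right, is a [2+2] cycloaddition of a ketene with an alkyne to a cyclobutenone.

In the ketene `[CH2:3]=[C:7]=O`, C3 is a methylene end with two hydrogens, and C7 carries a doubly bonded oxygen. In the alkyne `C[C:8]#[C:2]SC`, C2 bears a methylthio group, attached through sulfur, and C8 bears a methyl group.

Which bonds change? C3-C8 forms, joining the methylene end of the ketene to the alkyne carbon with the methyl group. C7-C2 forms, joining the carbon that holds the oxygen to the alkyne carbon with the sulfur. C3-C7 drops to a single bond. C2-C8, a triple bond in the alkyne, is a double bond in the product.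

What does the product look like? `CSC1=C(C)CC1=O` is a four-membered carbon ring in which the carbon bearing sulfur adjoins the carbonyl carbon.

Barriers are heights above the separated molecules; every structure stays as optimised in the gas phase; a solvent model changes the energy alone; all barriers rest on electronic energies from B3LYP-D3(BJ)/def2-SVP.

This step's barrier is 19.1 kcal/mol in the gas phase and 18.3 kcal/mol in a conductor-like polarizable continuum model of toluene, and the shift is -0.8 kcal/mol.

Taking the 102 counted steps of the class together, a median shift of -0.9 kcal/mol is found, and a span of -1.5 kcal/mol to -0.2 kcal/mol for eight of ten; this step, itself counted, lies within that span.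

Where a further step of this class comes in, the estimate of the barrier in the conductor-like model of toluene is the value in the gas phase less 0.9 kcal/mol; the margin on that is 0.7 kcal/mol, the farthest that the span runs from its median; the margin tells how well the one medium's barrier can stand in for the other's, nothing on the continuum model's accuracy; at 0.7 kcal/mol the margin is over half of the median's 0.9 kcal/mol: the rule says which way the barrier shifts rather than how far.

On the present step 19.1 kcal/mol less 0.9 kcal/mol comes out at 18.2 kcal/mol; in the conductor-like model of toluene the calculation finds 18.3 kcal/mol; the two lie 0.1 kcal/mol apart, inside the margin; the barrier in the gas phase, left as it is, lies 0.8 kcal/mol from the value computed in the conductor-like model of toluene.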